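Start at the reactant end of the path, where every bond is still as drawn: `C[Se@:3](=[O:6])[CH2:4][CH2:9]c1cccc(F)c1>>C[Se:3][OH:6].Fc1cccc([CH:9]=[CH2:4])c1`. The step drawn here, read from left to right, is a selenoxide syn elimination.

Take the left side first, the way I would read any scheme. It is one neutral molecule. Se3 carries a methyl group, the oxygen O6 on a double bond, and the carbon C4, and it is drawn with a fixed configuration. C4 is a methylene group, joined to Se3 on one side and to C9 on the other. C9 is a second methylene group, and it bears the aromatic ring. One of its two hydrogens is named H9, and that is the atom to watch. The ring is a benzene ring with a single fluorine, meta to the carbon that holds C9. The chain between selenium and ring is two carbons long, and neither carbon bears any further group.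

Now trace the reacting atoms along the drawing. O6 sits on Se3, Se3 on C4, C4 on C9, and C9 holds H9. That makes a chain of five atoms with oxygen at one end and hydrogen at the other.

The right side has two molecules. The first, `C[Se:3][OH:6]`, keeps the methyl group on selenium, and O6 is now a hydroxyl group carrying the former H9. Its selenium is drawn with no configuration marked. The second, `[CH2:4]=[CH:9]c1cccc(F)c1`, is a styrene with the fluorine still meta to the vinyl group. C9 is the vinyl carbon on the ring, and C4 is the terminal methylene end.

Go through the changes one bond at a time. H9-O6 forms, so the oxygen takes its hydrogen from C9, the carbon one removed from selenium. H9-C9 breaks. C4-Se3 breaks, and this is the bond that cuts the organic fragment away from selenium. C9-C4 rises to a double bond, which is the new alkene of the styrene. Se3-O6 drops to a single bond. That is one bond formed, two broken and two changed in order, all in the same step. The methyl group, the fluorine and the aromatic ring stay as they are, and the one molecule splits in two with nothing taken in from outside.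

At B3LYP-D3(BJ)/def2-SVP in the gas phase: electronic energies, counted from the minimum at the reactant end of the path; a bond's progress is the share made of its change in Wiberg bond order between the path's two ends. 18.3 kcal/mol up to the saddle point, -6.3 kcal/mol from end to end of the path. The saddle point in numbers: H9-O6 1.28 Å (bond order 0.41), H9-C9 1.34 Å (bond order 0.47) and C4-Se3 2.37 Å (bond order 0.53). At the saddle point the three forming and breaking bonds have come 45% of their way on the mean; its class, 35 steps computed alike, has a median of 46%, with eight of ten from 44% to 48%: this step lies at the lower edge of that span, within a point of its end. Halved at the median of their reaction energies, -6.7 kcal/mol, these steps show a median of 46% at the saddle points of the more downhill half and of 47% in the other half: within a point of each other: in this class the two halves do not part; this step is of the less downhill half. Taken class by class, 116 classes computed alike: the classes' saddle points lie at a median of 27% in the third with the most downhill median reaction energies (-107.7 kcal/mol to -31.9 kcal/mol), 40% in the middle third, 51% in the third at the uphill end (-6.0 kcal/mol to +37.8 kcal/mol); this step's class, at -6.7 kcal/mol, belongs to the middle third; for related steps textbooks know this direction, the more downhill the earlier the saddle point, as the Hammond postulate. On a next step of this step's class allow for 2 points to either side of the class's median: eight of ten or more of its steps lie within that.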